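`CC(C)(C)O/[C:6](=[CH:5]/[C:7](C)=[O:8])[CH3:1]`

The bonds to be made and broken, H1-O8 and H1-C1, are read from the reaction as drawn: `CC(C)(C)O/[C:6](=[CH:5]/[C:7](C)=[O:8])[CH3:1]>>CC(C)(C)O[C:6](/[CH:5]=[C:7](/C)[OH:8])=[CH2:1]`. As drawn, from left to right, this step is a [1,5] sigmatropic shift of hydrogen from a methyl group, cis to the carbonyl group, to the oxygen of an enone or enal, giving a dienol. The reactant is an enone: C7 carries a methyl group and the carbonyl oxygen O8, and it is joined through C5, which bears one hydrogen, to C6. C6 carries the methyl carbon C1 and the oxygen of a tert-butoxy group. As drawn, C1 and C7 stand cis across the C6-C5 double bond. C1 starts with three hydrogens, H1 among them, and O8 starts with none. H1 leaves C1 and passes to O8, which becomes the hydroxyl oxygen of the product, and C1 becomes a methylene end. The C1-C6 bond rises to a double bond, and the C6-C5 bond drops to a single bond. The C5-C7 bond rises to a double bond, and the C7-O8 bond drops to a single bond. The structures are the gas-phase ones throughout, and a solvent model is laid on them in single-point calculations; the level is B3LYP-D3(BJ)/def2-SVP throughout, and the kind of energy is electronic; every barrier is taken from the reactant at its lowest located minimum. This step's barrier is 26.5 kcal/mol in the gas phase and 27.6 kcal/mol in a conductor-like polarizable continuum model of acetonitrile: a change of +1.1 kcal/mol. Among the steps counted for the class, 169 in all, the median shift of the barrier is +1.1 kcal/mol; eight of ten lie between +0.7 kcal/mol and +1.5 kcal/mol; this step belongs to those counted and lies within that span. When a further step of the class is taken up, its barrier in the gas phase plus 1.1 kcal/mol stands for the one in the conductor-like model of acetonitrile, plus or minus 0.4 kcal/mol, the farthest that the span runs from its median; the margin tells how well the one medium's barrier can stand in for the other's, nothing on the continuum model's accuracy. Put to this step, the rule gives 26.5 kcal/mol plus 1.1 kcal/mol, or 27.6 kcal/mol: to the tenth the barrier computed in the conductor-like model of acetonitrile; the barrier in the gas phase, left as it is, lies 1.1 kcal/mol from the value computed in the conductor-like model of acetonitrile.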